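Here is the drawing: `COC(OC)C1(C)C[C:7](=[O+:8][O-:1])C1>>COC(OC)C1(C)C[C:7]2(C1)[O:8][O:1]2`. I read the reactant from the ring outward. The carbon ring has four members. One ring carbon carries a methyl group and a dimethoxymethyl group, which is a carbon with two methoxy groups and one hydrogen. C7 stands across the ring from that carbon, and its two ring neighbours are methylene groups. C7 carries no carbon substituent outside the ring. Its one outside partner is O8, joined by a double bond as drawn. O8 holds the positive formal charge. O1 is bonded to O8 alone and holds the negative formal charge. So the reactant has two formal charges of opposite sign, on adjacent oxygens.

As drawn, from left to right, this step is a closure of a carbonyl oxide to a dioxirane.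

Now the bonds. C7-O1 is the new bond, and it is the one bond that forms. C7-O8 drops to a single bond. C7 then holds both oxygens, so a ring closes. The product has a three-membered ring of two oxygens and one carbon, spiro to the four-membered ring. Neither oxygen in the product carries a formal charge. The methyl group and the two methoxy groups are drawn alike on both sides.

I fix my terms next. Energies are given in electronic energy at B3LYP-D3(BJ)/def2-SVP in the gas phase and a barrier is counted from the minimum at the reactant end of the path, unless something else is named. Bond orders are Wiberg bond orders in the IAO basis and charges are IAO charges.

How high is the barrier to the new bond C7-O1? The calculation gives a barrier that comes to 20.7 kcal/mol above the minimum at the reactant end of the path, in electronic energy at B3LYP-D3(BJ)/def2-SVP in the gas phase, beside a barrier that comes to 18.4 kcal/mol above the minimum at the reactant end of the path, in electronic energy at ωB97M-V/def2-TZVP//B3LYP-D3(BJ)/def2-SVP in the gas phase.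

Where does the transition state lie on the way? The transition state lies at 1% of the stretch of the path in which the bonds change.

How far has C7-O1 changed in bond order at that transition state? At the transition state the forming bond stands at 6% of its change in bond order; under 40% counts as early and over 60% as late, so it is early; the per cent of the stretch measures something else, the place on the way. The path runs in one stage.

At what place does C7-O1 reach the middle of its change? C7-O1 is half changed at 40% of the stretch of the path in which the bonds change.

I walk on toward the product end, and C7-O1 is the bond to watch. I take its length and bond order next. At 51% of the stretch of the path in which the bonds change, the electronic energy at B3LYP-D3(BJ)/def2-SVP in the gas phase is 9.8 kcal/mol above the minimum at the reactant end of the path, with C7-O1 at 1.74 Å (bond order 0.69).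

I read C7-O1 once more. At 92% of that stretch the energy is -8.6 kcal/mol, with C7-O1 at 1.49 Å (bond order 0.88).

From the point at 92% of that stretch the energy has 13.1 kcal/mol yet to fall to the minimum at the product end of the path. The step comes to a reaction energy of -21.7 kcal/mol between the minima at the two ends of the path, in electronic energy at B3LYP-D3(BJ)/def2-SVP in the gas phase.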